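`COC(=O)[C:3](S(C)(=O)=O)=[N+:6]=[N-:9].c1cc([C:7]#[CH:1])ccn1`

Look at what sits on the reacting atoms. C3, the diazo carbon, carries an ester group and a methylsulfonyl group, and it is joined through N6 to the terminal nitrogen N9. On the alkyne, C1 bears a bare hydrogen and C7 bears a pyridine ring. Here is the step as drawn: `COC(=O)[C:3](S(C)(=O)=O)=[N+:6]=[N-:9].c1cc([C:7]#[CH:1])ccn1>>COC(=O)[C@@:3]1(S(C)(=O)=O)[N:6]=[N:9][C:7](c2ccncc2)=[CH:1]1`. The step drawn here, read from left to right, is a 1,3-dipolar cycloaddition of a diazo compound to an alkyne. Which bonds must form? C3-C1 and N9-C7 form, and the product holds a ring of five atoms.

What barrier would you expect from these structures? The forecaster reasoned that the ester and the sulfonyl group stabilised the dipole strongly in the ground state. That stabilisation would have to be partly given up on the way to the transition state, so the barrier should not be very low. The forecaster also reasoned that the pyridine ring left neither partner a good electron donor, so the barrier should miss the low end. And the energy of the whole step? The forecaster reasoned that trading two pi bonds for two sigma bonds should release a lot of energy. It also thought that the groups stabilising the dipole would reduce the gain.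

Now to the calculation, and its convention: energies are given in electronic energy at ωB97M-V/def2-TZVP//B3LYP-D3(BJ)/def2-SVP in the gas phase, unless something else is named, and a barrier is counted from the separated molecules. For this saddle point the calculation has a barrier in electronic energy above the separated molecules at ωB97M-V/def2-TZVP//B3LYP-D3(BJ)/def2-SVP in the gas phase that comes to 21.5 kcal/mol. The blind forecast of 17.0 kcal/mol for the barrier in electronic energy above the separated molecules at ωB97M-V/def2-TZVP//B3LYP-D3(BJ)/def2-SVP in the gas phase lies 4.5 kcal/mol under the calculated value.

What else can you quote for the same saddle point? Zero-point energy is the vibrational energy that a molecule keeps even at absolute zero. Include it and you read a barrier in electronic energy with zero-point energy above the separated molecules at ωB97M-V/def2-TZVP//B3LYP-D3(BJ)/def2-SVP in the gas phase that comes to 21.9 kcal/mol. Next on the ladder stands a barrier in enthalpy above the separated molecules at ωB97M-V/def2-TZVP//B3LYP-D3(BJ)/def2-SVP in the gas phase that comes to 21.7 kcal/mol. And free energy? There you find a barrier in free energy (harmonic, 1 atm) above the separated molecules at ωB97M-V/def2-TZVP//B3LYP-D3(BJ)/def2-SVP in the gas phase that comes to 33.8 kcal/mol. Change the treatment of the low modes and you read a barrier in free energy (low modes after Grimme, 1 atm) above the separated molecules at ωB97M-V/def2-TZVP//B3LYP-D3(BJ)/def2-SVP in the gas phase that comes to 35.4 kcal/mol. Change the standard state as well, and the two treatments show a barrier in free energy (harmonic, 1 M) above the separated molecules at ωB97M-V/def2-TZVP//B3LYP-D3(BJ)/def2-SVP in the gas phase that comes to 31.9 kcal/mol and a barrier in free energy (low modes after Grimme, 1 M) above the separated molecules at ωB97M-V/def2-TZVP//B3LYP-D3(BJ)/def2-SVP in the gas phase that comes to 33.5 kcal/mol.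

From where do you count? Every barrier up to now starts from the separated molecules. The two partners also form a complex at the reactant end of the path. Start there and you have a barrier in electronic energy above the complex of the two partners at ωB97M-V/def2-TZVP//B3LYP-D3(BJ)/def2-SVP in the gas phase that comes to 28.0 kcal/mol. In free energy the same start gives a barrier in free energy (low modes after Grimme, 1 atm) above the complex of the two partners at ωB97M-V/def2-TZVP//B3LYP-D3(BJ)/def2-SVP in the gas phase that comes to 28.8 kcal/mol.

Where does the step lead? The path ends with a -38.6 kcal/mol reaction energy in electronic energy between the minima at the two ends of the path at ωB97M-V/def2-TZVP//B3LYP-D3(BJ)/def2-SVP in the gas phase. You also find a -37.8 kcal/mol reaction energy in electronic energy between the minima at the two ends of the path at B3LYP-D3(BJ)/def2-SVP in the gas phase. The separated molecules give a -48.5 kcal/mol reaction energy in electronic energy between the separate, relaxed molecules of the two sides at ωB97M-V/def2-TZVP//B3LYP-D3(BJ)/def2-SVP in the gas phase. The blind forecast of -40.0 kcal/mol for the reaction energy in electronic energy between the separate, relaxed molecules of the two sides at ωB97M-V/def2-TZVP//B3LYP-D3(BJ)/def2-SVP in the gas phase lies 8.5 kcal/mol over the calculated value.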